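`C[SiH2:8][CH2:9]/[CH:2]=[CH:6]/C(F)(F)F>>C[SiH2:8][C@@H:6](C(F)(F)F)[CH:2]=[CH2:9]`

`C[SiH2:8][CH2:9]/[CH:2]=[CH:6]/c1ccc(F)cc1>>C[SiH2:8][C@H:6](c1ccc(F)cc1)[CH:2]=[CH2:9]`

The two reactions shown share their class: either one, taken from left to right as drawn, is a 1,3-silyl shift of an allylsilane.

Common to the trifluoromethyl member and the 4-fluorophenyl member: a methyl group on silicon Si8 and a three-carbon unit, C9, C2 and C6. On the left-hand side of each, Si8 is bonded to the methylene carbon C9, and C2 and C6 are joined by a double bond. On the right-hand side of each, C9 is a terminal methylene end, and Si8 and C2 are both bonded to C6. The new bond is Si8-C6, which forms; Si8-C9 breaks. C9-C2 rises to a double bond and C2-C6 drops to a single bond. With that, C6 goes from three substituents on the left to four different ones on the right: Si8, hydrogen, C2 and the varied group.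

The varied group is trifluoromethyl in the trifluoromethyl member and 4-fluorophenyl in the 4-fluorophenyl member. On both sides it sits directly on C6, an atom whose bonds change. On the left, C9 is two bonds away from it; on the right, Si8 is its neighbour on C6. In the 4-fluorophenyl group, the fluorine is para to the ring carbon bonded to C6.

The four numbers rest on the structures optimised in the gas phase; only the medium changes; the reaction energies stay electronic and at B3LYP-D3(BJ)/def2-SVP; which member has the lower, that is the more negative, reaction energy is said only for differences above 1.0 kcal/mol; one definition serves both members: right-hand side less left-hand side, taken between the reactant and the product, each at its lowest located minimum. The reaction energies in the gas phase are 1.2 kcal/mol (the trifluoromethyl member) and 6.2 kcal/mol (the 4-fluorophenyl member): the trifluoromethyl member is lower in reaction energy by 5.0 kcal/mol. Taken in a conductor-like polarizable continuum model of acetonitrile, the reaction energy is 1.5 kcal/mol in the trifluoromethyl member's case and 6.1 kcal/mol in the 4-fluorophenyl member's; the difference comes to 4.6 kcal/mol, and the lower value belongs to the trifluoromethyl member. Run the 4-fluorophenyl member's reaction forwards and the trifluoromethyl member's backwards, on paper: the energy of that exchange is the 4-fluorophenyl member's reaction energy less the trifluoromethyl member's. As the medium changes, the trifluoromethyl member's reaction energy shifts by +0.3 kcal/mol, the 4-fluorophenyl member's by -0.1 kcal/mol; the difference between the two changes by 0.4 kcal/mol, from +5.0 kcal/mol to +4.6 kcal/mol. For 241 pairs from 183 reactions of the class, a pair's difference changes by a median of 0.2 kcal/mol, against 0.1 kcal/mol for a reaction energy alone, both as sizes; in eight pairs out of ten the change is 0.5 kcal/mol or less; of 133 pairs with a lower member in the gas phase, that member is still the lower in the conductor-like model of acetonitrile in 122, the other one in none, and the call is too close in 11; that count includes this pair. For one more pair from the class, carry the difference in the gas phase over unchanged; eight times out of ten the difference in the conductor-like model of acetonitrile lies within 0.5 kcal/mol of that; the lower member stays the lower in 122 of 133 pairs that can be ranked; for a single reaction energy the median shift, 0.1 kcal/mol, is not above the 0.2 kcal/mol by which a difference changes; agreement between the two settings is counted; the accuracy of the continuum model is a separate matter. In this pair the difference changes by 0.4 kcal/mol, within the rule's 0.5 kcal/mol; in the gas phase as in the conductor-like model of acetonitrile, the lower reaction energy belongs to the trifluoromethyl member.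

How often such an estimate holds was counted on some computed cases of the class; for further cases it may hold less often.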